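In `C[c:9]1[n:8][n:7](-c2cccc(Cl)c2)[c:5](=O)[o:2]1>>C[C:9]#[N+:8][N-:7]c1cccc(Cl)c1.O=[C:5]=[O:2]`, the reactant on the left carries a methyl group on C9 and, on N7, a phenyl group with chlorine at a meta position, while C5 bears a carbonyl oxygen outside the ring. As drawn, from left to right, this step is a loss of carbon dioxide from a 1,3,4-oxadiazol-2(3H)-one to a nitrile imine. The reactant is a single five-membered ring built from C9, N8, N7, C5 and O2, in that order around the ring. Its two nitrogen atoms are neighbours, and its oxygen, O2, is bonded to both ring carbons, C9 and C5. C9 stands between O2 and N8, with the methyl group as its substituent outside the ring. C5 stands between N7 and O2, with the carbonyl oxygen as its outside partner. N8 carries nothing beyond its two ring neighbours, and N7 carries the aryl group as its third bond. Two ring bonds break in this step: C9-O2 and N7-C5. Their loss divides the ring into two fragments: a chain of C9, N8 and N7, and the pair C5 and O2 with the carbonyl oxygen. None of the bonds to the methyl group or within the aryl ring is among those that change. The new open chain, `C[C:9]#[N+:8][N-:7]c1cccc(Cl)c1`, has C9-N8 drawn as a triple bond, with the methyl group on C9, a formal positive charge on N8 and a formal negative charge on N7, which keeps the aryl group. In `O=[C:5]=[O:2]`, C5-O2 rises to a double bond, and C5 bears two doubly bonded oxygen atoms. Counted from the reactant at its lowest located minimum: electronic energies, gas phase, geometries from B3LYP-D3(BJ)/def2-SVP throughout. +0.2 kcal/mol: by so much this step's barrier moves from B3LYP/def2-SVP, 53.6 kcal/mol, to B3LYP-D3(BJ)/def2-SVP, 53.8 kcal/mol. Over 54 steps of the class, computed alike, that change has a median of +0.1 kcal/mol; its middle eight tenths run from -0.1 kcal/mol to +0.2 kcal/mol: this step lies at the upper edge of that span. A small median move, +0.1 kcal/mol: what counts on a next step of this class computed alike is the allowance, 0.2 kcal/mol around the barrier at B3LYP/def2-SVP with the median added: it held in eight of ten or more of these steps. On this step itself 53.6 kcal/mol with the median added gives 53.7 kcal/mol, 0.1 kcal/mol from the 53.8 kcal/mol at B3LYP-D3(BJ)/def2-SVP: within that allowance; with nothing added the two barriers lie 0.2 kcal/mol apart; this step is itself among the 54 steps counted.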